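Which bonds change in `CC(C)(C)[CH2:1][S:3][S@@:6](C)=[O:8]>>C[S:6][OH:8].CC(C)(C)[CH:1]=[S:3]`, and what margin belongs on a further step of its class? H1-O8 has to be made, while H1-C1 and S3-S6 have to be broken. As drawn, from left to right, this step is a syn elimination of a thiosulfinate over five centres, giving a thiocarbonyl compound and a sulfenic acid. The reactant, `C[S@@:6](=[O:8])[S:3][CH2:1]C(C)(C)C`, is the thiosulfinate: S3 links S6 to C1, a methylene carbon bearing H1, a second hydrogen and a carbon with three methyl groups. S6 carries a methyl group and the double-bonded O8, and it is drawn with a defined configuration. Two molecules stand on the product side. The sulfenic acid `C[S:6][OH:8]` carries a methyl group on S6 and the former H1 on O8, and its S6 is drawn with no configuration. S6-O8 drops to a single bond. The thiocarbonyl compound `CC(C)(C)[CH:1]=[S:3]` holds S3 at its end, and its C1 bears one hydrogen and the carbon with three methyl groups. C1-S3 rises to a double bond. The reacting atoms form a ring of five atoms at the transition state. The energies are electronic, in the gas phase; reaction energies are differences between the separate, relaxed molecules of the two sides; only the level of the energy changes: the geometries are those of B3LYP-D3(BJ)/def2-SVP. At B3LYP/def2-SVP this step's reaction energy is 10.0 kcal/mol; at B3LYP-D3(BJ)/def2-SVP it is 17.3 kcal/mol: a shift of +7.3 kcal/mol. In this class, with 83 steps counted, the same change of level shifts the reaction energy by +7.3 kcal/mol in the median, by +6.1 kcal/mol to +8.6 kcal/mol in eight of ten; this step, one of those counted, lies inside that span. For a further step of this class, the reaction energy at B3LYP-D3(BJ)/def2-SVP is estimated as the one at B3LYP/def2-SVP plus 7.3 kcal/mol, with a margin of 1.3 kcal/mol (how far the span above reaches from its median); that margin is on the change of level alone. Worked on this step, 10.0 kcal/mol plus 7.3 kcal/mol makes 17.3 kcal/mol: the value at B3LYP-D3(BJ)/def2-SVP, to the tenth.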